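`C[N:8]=[C:3]=Nc1cccc(C(F)(F)F)c1.C[C:1](=[O:4])[OH:2]>>C[NH:8]/[C:3](=N/c1cccc(C(F)(F)F)c1)[O:4][C:1](C)=[O:2]`

`C[N:8]=[C:3]=Nc1ccc(Cl)cc1.C[C:1](=[O:4])[OH:2]>>C[NH:8]/[C:3](=N/c1ccc(Cl)cc1)[O:4][C:1](C)=[O:2]`

The two reactions shown share their class: either one, taken from left to right as drawn, is an addition of a carboxylic acid to a carbodiimide over a ring of six, giving the O-acylisourea.

One group separates the two drawings: the aryl group of the carbodiimide, a 3-(trifluoromethyl)phenyl in the 3-(trifluoromethyl)phenyl member and a 4-chlorophenyl in the 4-chlorophenyl member. On the left-hand side of each reaction stand two separate molecules. One is the carbodiimide, with C3 between two nitrogens: N8 carries a methyl group, and the other nitrogen, which has no label, carries the aryl group. The other is acetic acid, in which C1 bears O4 as its carbonyl oxygen and O2 as the hydroxyl oxygen holding H2. On the right-hand side stands one molecule, the O-acylisourea, with O4 linking C1 to C3. Two bonds are new there: N8-H2 forms and C3-O4 forms. O2-H2 is lost. In the drawing, N8-C3 drops to a single bond, O4-C1 drops to a single bond, and C1-O2 rises to a double bond.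

The changed group sits on none of these atoms. Its ring is joined to the unlabelled nitrogen, and that nitrogen is bonded to C3 on both sides of the reaction. In the 3-(trifluoromethyl)phenyl member, the trifluoromethyl group stands on the ring carbon two bonds round from the carbon bearing that nitrogen. In the 4-chlorophenyl member, the chlorine stands three bonds round, opposite that carbon.

A difference of 1.0 kcal/mol or less is too close to call; above that, the lower reaction energy is the more negative or less positive one; only the medium changes; the reaction energies stay electronic and at B3LYP-D3(BJ)/def2-SVP; one definition serves both members: right-hand side less left-hand side, taken between the separate, relaxed molecules of the two sides; reactants and products keep their gas-phase structures, and the solvent model is applied to these in a single-point calculation.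

Taken in the gas phase, the reaction energy is -22.8 kcal/mol in the 3-(trifluoromethyl)phenyl member's case and -21.4 kcal/mol in the 4-chlorophenyl member's: a difference of 1.4 kcal/mol, and the 3-(trifluoromethyl)phenyl member lies lower.

The 3-(trifluoromethyl)phenyl member's reaction energy in a conductor-like polarizable continuum model of acetonitrile amounts to -19.7 kcal/mol, the 4-chlorophenyl member's to -18.6 kcal/mol; the 3-(trifluoromethyl)phenyl member's reaction energy is the lower of the two, by 1.1 kcal/mol.

The difference, the 4-chlorophenyl member's reaction energy less the 3-(trifluoromethyl)phenyl member's, is what a formal exchange would cost or give: the 4-chlorophenyl member's reaction forwards together with the 3-(trifluoromethyl)phenyl member's backwards.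

The 3-(trifluoromethyl)phenyl member's reaction energy shifts by +3.1 kcal/mol between the gas phase and the conductor-like model of acetonitrile; the 4-chlorophenyl member's shifts by +2.8 kcal/mol; that takes the difference from +1.4 kcal/mol to +1.1 kcal/mol: a change of 0.3 kcal/mol.

The count for this class covers 38 pairs built from 38 reactions: one reaction energy shifts by 3.5 kcal/mol and a pair's difference by 0.2 kcal/mol (median sizes); in eight pairs out of ten the difference changes by 0.5 kcal/mol at most; a lower member can be named in the gas phase in 11 pairs: in the conductor-like model of acetonitrile the same member is lower in 11, the other in none, and the call is too close in none; this pair is one of the pairs counted for the class.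

Looking ahead to the next pair of this class, estimate the difference in the conductor-like model of acetonitrile by the one in the gas phase; eight times out of ten the two lie within 0.5 kcal/mol; the ranking is kept in 11 of 11 ranked pairs; a difference changes by 0.2 kcal/mol in the median, a reaction energy on its own shifts by 3.5 kcal/mol: at least twice as much; what is measured is the change of medium, not the error of the continuum model.

This pair's own difference changes by 0.3 kcal/mol between the two settings, within the rule's 0.5 kcal/mol; the 3-(trifluoromethyl)phenyl member stays the lower member, in the gas phase and in the conductor-like model of acetonitrile.

How often such an estimate holds was counted on some computed cases of the class; for further cases it may hold less often.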